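`CC[C@@H:8]1[CH:7]=[CH:3][CH2:4][S@@:1](=O)[O:9]1`

Let us start with the ring on the board. C8 carries an ethyl group and is bonded to the ring oxygen O9. S1 carries an exocyclic oxygen and is joined to O9 and to the methylene carbon C4. C3 and C7 share the ring double bond between C4 and C8. We write the step out in full: `CC[C@@H:8]1[CH:7]=[CH:3][CH2:4][S@@:1](=O)[O:9]1>>CC/[CH:8]=[CH:7]\[CH:3]=[CH2:4].O=[S:1]=[O:9]`. The step drawn here, read from left to right, is a retro-hetero-Diels-Alder loss of sulfur dioxide from a sultine to a diene. Reading across the arrow, two bonds break: C4-S1 breaks and C8-O9 breaks. C3-C7 drops to a single bond, C4-C3 rises to a double bond, C7-C8 rises to a double bond, and O9-S1 rises to a double bond. The saddle point is endo, with the reacting atoms in a ring of six atoms.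

How high should this climb be from the structures alone? The forecaster reasoned that the ring sulfur-oxygen bond would be long and weak. It reasoned that the ethyl group on C8 would stabilise the partial positive character developing there with C8-O9 stretching. These features should lower the barrier. The forecaster judged that the ring should be unstable relative to the open diene and the very stable sulfur dioxide. It expected the cis ethyl group on the diene to push the reaction energy upward. The fragmentation was expected to be endothermic on purely electronic grounds.

We need a yardstick before any energy. The level is ωB97M-V/def2-TZVP//B3LYP-D3(BJ)/def2-SVP in the gas phase and the energies are given in electronic energy, unless something else is named; a barrier is counted from the reactant at its lowest located minimum. For the step in hand the calculation gives a barrier of 30.0 kcal/mol in electronic energy above the reactant at its lowest located minimum at ωB97M-V/def2-TZVP//B3LYP-D3(BJ)/def2-SVP in the gas phase. The blind forecast of 23.0 kcal/mol for the barrier in electronic energy above the reactant at its lowest located minimum at ωB97M-V/def2-TZVP//B3LYP-D3(BJ)/def2-SVP in the gas phase came out 7.0 kcal/mol too low.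

Now we walk through the kinds of energy. Zero-point energy comes first, with a barrier of 28.3 kcal/mol in electronic energy with zero-point energy above the reactant at its lowest located minimum at ωB97M-V/def2-TZVP//B3LYP-D3(BJ)/def2-SVP in the gas phase. The enthalpy of activation is the enthalpy of the saddle point minus that of the reactant, with zero-point and thermal motion counted in. For it we write down a barrier of 28.5 kcal/mol in enthalpy above the reactant at its lowest located minimum at ωB97M-V/def2-TZVP//B3LYP-D3(BJ)/def2-SVP in the gas phase. Next on the board goes a barrier of 27.9 kcal/mol in free energy (harmonic, 1 atm) above the reactant at its lowest located minimum at ωB97M-V/def2-TZVP//B3LYP-D3(BJ)/def2-SVP in the gas phase. Treating the low modes separately, we reach a barrier of 28.0 kcal/mol in free energy (low modes after Grimme, 1 atm) above the reactant at its lowest located minimum at ωB97M-V/def2-TZVP//B3LYP-D3(BJ)/def2-SVP in the gas phase. The standard state comes last, with a barrier of 27.9 kcal/mol in free energy (harmonic, 1 M) above the reactant at its lowest located minimum at ωB97M-V/def2-TZVP//B3LYP-D3(BJ)/def2-SVP in the gas phase and a barrier of 28.0 kcal/mol in free energy (low modes after Grimme, 1 M) above the reactant at its lowest located minimum at ωB97M-V/def2-TZVP//B3LYP-D3(BJ)/def2-SVP in the gas phase. Going from electronic energy to free energy (harmonic, 1 atm) at B3LYP-D3(BJ)/def2-SVP in the gas phase lowers the barrier, counted from the reactant at its lowest located minimum, by 2.1 kcal/mol.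

Now we keep the geometries and change the level. On the geometries optimised at B3LYP-D3(BJ)/def2-SVP, the saddle point's and those of the minima on both sides, the barrier in electronic energy above the reactant at its lowest located minimum in the gas phase comes to 24.5 kcal/mol at B3LYP-D3(BJ)/def2-SVP, 23.3 kcal/mol at B3LYP-D3(BJ)/6-31G(d), 30.4 kcal/mol at PBE0-D3(BJ)/def2-SVP and 30.0 kcal/mol at ωB97M-V/def2-TZVP. Going from B3LYP-D3(BJ)/def2-SVP to B3LYP-D3(BJ)/6-31G(d)//B3LYP-D3(BJ)/def2-SVP, in electronic energy in the gas phase, lowers the barrier, counted from the reactant at its lowest located minimum, by 1.2 kcal/mol. Going from B3LYP-D3(BJ)/def2-SVP to PBE0-D3(BJ)/def2-SVP//B3LYP-D3(BJ)/def2-SVP, in electronic energy in the gas phase, raises the barrier, counted from the reactant at its lowest located minimum, by 5.9 kcal/mol.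

That leaves the place where the step leads. The step has an 8.8 kcal/mol reaction energy in electronic energy between the minima at the two ends of the path at ωB97M-V/def2-TZVP//B3LYP-D3(BJ)/def2-SVP in the gas phase. It shows a 10.6 kcal/mol reaction energy in electronic energy between the minima at the two ends of the path at B3LYP-D3(BJ)/def2-SVP in the gas phase. It comes with an 11.8 kcal/mol reaction energy in electronic energy between the separate, relaxed molecules of the two sides at ωB97M-V/def2-TZVP//B3LYP-D3(BJ)/def2-SVP in the gas phase. The blind forecast of 9.0 kcal/mol for the reaction energy in electronic energy between the separate, relaxed molecules of the two sides at ωB97M-V/def2-TZVP//B3LYP-D3(BJ)/def2-SVP in the gas phase came out 2.8 kcal/mol too low.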